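Question: which bonds change between the two sides of `C[Si](C)(C)O[CH2:6][C:3][O:8]C>>C[Si](C)(C)O/[CH:6]=[CH:3]\[O:8]C`, and what is each molecule? Answer: C3 and C6, the reacting atoms, are neighbours, and each carries one oxygen group. C3 is the carbene carbon of `C[O:8][C:3][CH2:6]O[Si](C)(C)C`: it bears no hydrogen, and its one substituent besides C6 is a methoxy group attached through O8. C6 is a saturated carbon that bears a trimethylsilyloxy group and two hydrogens, H6 among them. The product side is the alkene `C[O:8]/[CH:3]=[CH:6]\O[Si](C)(C)C`, a single molecule made of the same atoms. As drawn, from left to right, this step is a 1,2-shift of hydrogen in a singlet carbene. The new bond on the product side is H6-C3, and H6-C6 is gone. C6-C3 rises to a double bond, drawn with the methoxy and trimethylsilyloxy groups cis across it. On the product side, C3 and C6 each bear one hydrogen and one oxygen group. The two reaction energies told here are taken between the reactant and the product, each at its lowest located minimum, as the product side's energy less the reactant side's; throughout this class one molecule becomes another; everything here is at B3LYP-D3(BJ)/def2-SVP in the gas phase, the geometries and harmonic frequencies too; free energies are for ideal gases at 298.15 K, each species at 1 atm. For this step the calculation gives a reaction energy of -50.1 kcal/mol in electronic energy and of -48.9 kcal/mol in free energy: its correction is +1.2 kcal/mol. For the 14,077 computed steps of whatever class in which one molecule becomes another, the largest with 26 non-hydrogen atoms, around a median of 0.0 kcal/mol, four in five of the corrections lie from -1.7 kcal/mol to +2.8 kcal/mol; a step of an unknown class can go by its electronic reaction energy alone, give or take 2.8 kcal/mol. Within the class, over 117 counted steps, the correction has its median at +1.7 kcal/mol; +0.3 kcal/mol to +2.8 kcal/mol holds four of five; this step's own correction lies inside that range. Knowing the class sharpens the estimate: add 1.7 kcal/mol to the electronic reaction energy of a further step to reach the one in free energy, margin 1.4 kcal/mol, that range's farthest reach from its median; it is the correction's spread that the margin measures: how accurate the reaction energy is at this level is another matter. Worked on this step, the rule by the count of molecules keeps -50.1 kcal/mol; computed: -48.9 kcal/mol; 1.2 kcal/mol apart, inside the count's margin of 2.8 kcal/mol. The class's rule on this step: -50.1 kcal/mol plus 1.7 kcal/mol gives -48.4 kcal/mol, 0.5 kcal/mol from the computed -48.9 kcal/mol, inside the class's margin of 1.4 kcal/mol; the nearer estimate is the class's.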